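Bonds to make in `[CH:4]#[N+:3][CH2-:6].C/[CH:5]=[CH:1]/C1OCCO1>>C[C@@H:5]1[CH2:6][N:3]=[CH:4][C@H:1]1C1OCCO1`: C4-C1 and C6-C5. Nothing breaks outright; C1-C5 drops to a single bond, and N3-C4 drops from a triple to a double bond. The step drawn here, read from left to right, is a 1,3-dipolar cycloaddition of a nitrile ylide to an alkene. Reading the left side again: C4 is the end carrying one hydrogen, N3 is the middle atom with the plus charge, and C6 is the methylene end with the minus charge. On the alkene, C5 carries the methyl group and C1 carries the ring with two oxygens. So C4 ends up joined to the ring-bearing carbon, and C6 to the methyl-bearing carbon. The product is a neutral five-membered ring with one nitrogen, and the ring with two oxygens stays on as a substituent.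

The saddle point and the minima on both sides were optimised at B3LYP-D3(BJ)/def2-SVP; every other level below is a single point on those geometries. How high is the saddle point at that level? How far does the barrier differ when the basis set changes, and when the functional changes? And what does the reaction energy come to each time?

Unless the sentence names something else, read every energy as electronic energy at B3LYP-D3(BJ)/def2-SVP in the gas phase and every barrier as measured from the separated molecules. Starting with the geometry's own level, the calculation gives a 5.4 kcal/mol barrier in electronic energy above the separated molecules at B3LYP-D3(BJ)/def2-SVP in the gas phase. For the whole step, left to right, there is a -71.7 kcal/mol reaction energy in electronic energy between the separate, relaxed molecules of the two sides at B3LYP-D3(BJ)/def2-SVP in the gas phase.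

Basis set next, same functional: the single point on the saddle point comes to a 6.8 kcal/mol barrier in electronic energy above the separated molecules at B3LYP-D3(BJ)/def2-TZVP//B3LYP-D3(BJ)/def2-SVP in the gas phase. From B3LYP-D3(BJ)/def2-SVP to B3LYP-D3(BJ)/def2-TZVP//B3LYP-D3(BJ)/def2-SVP the barrier, counted from the separated molecules, rises by 1.4 kcal/mol; both barriers are in electronic energy in the gas phase. Across the whole step, these single points come to a -66.0 kcal/mol reaction energy in electronic energy between the separate, relaxed molecules of the two sides at B3LYP-D3(BJ)/def2-TZVP//B3LYP-D3(BJ)/def2-SVP in the gas phase.

Second functional now. Note to self: functional and basis set both differ from the starting level here, so keep the two changes in mind when reading the shift. Its single point on the same saddle point comes out as a 5.9 kcal/mol barrier in electronic energy above the separated molecules at M06-2X/6-31G(d)//B3LYP-D3(BJ)/def2-SVP in the gas phase. From B3LYP-D3(BJ)/def2-SVP to M06-2X/6-31G(d)//B3LYP-D3(BJ)/def2-SVP the barrier, counted from the separated molecules, moves by 0.5 kcal/mol: the two values count as about the same; both barriers are in electronic energy in the gas phase. The whole step stands at a -80.7 kcal/mol reaction energy in electronic energy between the separate, relaxed molecules of the two sides at M06-2X/6-31G(d)//B3LYP-D3(BJ)/def2-SVP in the gas phase.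

Keep that functional and change the basis set: the saddle point now sits at an 8.2 kcal/mol barrier in electronic energy above the separated molecules at M06-2X/def2-TZVP//B3LYP-D3(BJ)/def2-SVP in the gas phase. From B3LYP-D3(BJ)/def2-SVP to M06-2X/def2-TZVP//B3LYP-D3(BJ)/def2-SVP the barrier, counted from the separated molecules, rises by 2.8 kcal/mol; both barriers are in electronic energy in the gas phase. For the whole step, the entry to write down is a -73.1 kcal/mol reaction energy in electronic energy between the separate, relaxed molecules of the two sides at M06-2X/def2-TZVP//B3LYP-D3(BJ)/def2-SVP in the gas phase.

One functional remains, on the basis set just used, and its single point yields a 7.8 kcal/mol barrier in electronic energy above the separated molecules at ωB97M-V/def2-TZVP//B3LYP-D3(BJ)/def2-SVP in the gas phase. From B3LYP-D3(BJ)/def2-SVP to ωB97M-V/def2-TZVP//B3LYP-D3(BJ)/def2-SVP the barrier, counted from the separated molecules, rises by 2.4 kcal/mol; both barriers are in electronic energy in the gas phase. The final entry for the whole step is a -77.1 kcal/mol reaction energy in electronic energy between the separate, relaxed molecules of the two sides at ωB97M-V/def2-TZVP//B3LYP-D3(BJ)/def2-SVP in the gas phase.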